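Take `N[C:8](N)=[C:6](O)[CH:1]=[O:7]>>N[CH:8](N)[C:6](O)=[C:1]=[O:7]`: the bond to be made is C8-H1, and the bond to be broken is C1-H1. This step is classed by the bonds that change in it: a carbon-hydrogen bond forms, a carbon-hydrogen bond breaks, a carbon-carbon single bond becomes a double bond and a carbon-carbon double bond becomes a single bond; the other members are steps that start from one molecule, taken from a public data set and computed anew, that share this pattern. In the steps of one class the same bonds change and the same ones share an atom; the members have at most 8 non-hydrogen atoms.

What is the reactant? It is an open chain of three carbons, C8, C6 and C1, with a double bond between C8 and C6. C8 stands at one end of the chain and carries two amino groups and no hydrogen. C6 carries a hydroxyl group. C1, at the other end, is an aldehyde carbon: it carries H1 and a double bond to O7.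

Where does H1 go? C1 gives up H1, its one hydrogen, and C8, two atoms along the chain, receives it in the new C8-H1 bond.

What happens to the carbon skeleton? C6-C8 drops to a single bond, and C6-C1 rises to a double bond.

What is the product? It is a ketene: C1 bears no hydrogen and has two double bonds, one to C6 and one to O7. C8 is now a saturated carbon that bears the former H1 beside its two amino groups.

What shape do the reacting atoms take at the saddle point? C1, C6, C8 and H1 form a ring of four atoms there, and O7 lies outside it.

The two barriers are taken from the minimum at the reactant end of the path; one level serves throughout, B3LYP-D3(BJ)/def2-SVP, for geometries and harmonic frequencies too; free energies are for an ideal gas at 1 atm, 298.15 K; in this class one molecule passes through the saddle point. The Gibbs free energy of activation is the electronic barrier plus the changes in zero-point energy and thermal enthalpy, plus the entropy term, which is minus the temperature times the change in entropy. This step's barrier: 64.8 kcal/mol in electronic energy, 60.6 kcal/mol in free energy; the correction is -4.2 kcal/mol. -0.4 kcal/mol is the entropy term by itself: translation and nearly all rotation of the single molecule carry through to the saddle point unchanged. 194 of this class's steps give a median correction of -3.8 kcal/mol; their middle four fifths span -4.5 kcal/mol to -2.9 kcal/mol; the step told here lies inside that range. A margin of 0.9 kcal/mol around the electronic barrier less 3.8 kcal/mol took in at least four in five of these steps: keep it for a further step. Here: 64.8 kcal/mol less 3.8 kcal/mol leaves 61.0 kcal/mol, against 60.6 kcal/mol computed: 0.4 kcal/mol apart, inside the margin.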